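The structures as drawn come to this: `CC[C:1](/[CH:5]=[CH:3]\[CH:4]=[CH:6]\C)=[C:2]=O>>CC[C:1]1=[CH:5][CH:3]=[CH:4][C@@H:6](C)[C:2]1=O`. C2 is the central carbon of the ketene and carries the oxygen. C1, its neighbour, carries an ethyl group and the chain that starts at C5. That chain runs through C3 and C4 to C6, which carries a methyl group and one hydrogen. C2 holds no hydrogen or carbon group beyond C1 and the oxygen.

The step drawn here, read from left to right, is a six-electron ring closure of a dienylketene to a cyclohexa-2,4-dienone.

Which bonds have to change? The drawing has one new bond, C2-C6, and in the product C6 carries four single bonds. The drawn product has a six-membered ring. Around that ring C1-C5 rises to a double bond, and C3-C4 rises to a double bond as well. C2-C1, C5-C3 and C4-C6 each drop to a single bond.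

The bond orders are of Wiberg's kind, in the IAO basis and the charges are IAO charges, at B3LYP-D3(BJ)/def2-SVP. How long is the new bond at the saddle point, and how far has it come? The optimised structure has a C2-C6 distance of 2.24 Å at the transition state, and the closed ring has a C2-C6 distance of 1.54 Å at the product end of the path. In the calculation the same saddle point holds C2-C6 with a bond order of 0.26 at the transition state, and C2-C6 has made 25% of its change in bond order.

What has happened along the chain at that point? Two bonds drawn single in the reactant appear as C1-C5 with a bond order of 1.26 and C3-C4 with a bond order of 1.26. Three bonds drawn double there appear as C2-C1 with a bond order of 1.44, C5-C3 with a bond order of 1.57 and C4-C6 with a bond order of 1.58.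

Where on the path does this structure lie? The saddle point is early. Does anything stand between the two ends besides this saddle point? The path runs in one stage.

How high is the climb? The level is ωB97M-V/def2-TZVP//B3LYP-D3(BJ)/def2-SVP in the gas phase and the energies are given in free energy (harmonic, 1 M), unless something else is named; a barrier is counted from the minimum at the reactant end of the path. For this ring closure the calculation arrives at a barrier in free energy (harmonic, 1 M) above the minimum at the reactant end of the path at ωB97M-V/def2-TZVP//B3LYP-D3(BJ)/def2-SVP in the gas phase that comes to 9.9 kcal/mol.

And where does the step end? The ring closure ends with a reaction energy in free energy (harmonic, 1 M) between the minima at the two ends of the path at ωB97M-V/def2-TZVP//B3LYP-D3(BJ)/def2-SVP in the gas phase that comes to -27.7 kcal/mol.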